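`C[C:4](C)=[N+:1](C1CCCC1)[BH3-:5]`

Two methyl groups sit on C4, and N1, its partner in the carbon-nitrogen double bond, bears a cyclopentyl ring and the boron atom B5, as the reaction shows: `C[C:4](C)=[N+:1](C1CCCC1)[BH3-:5]>>C[CH:4](C)[N:1](C1CCCC1)[BH2:5]`. The step drawn here, read from left to right, is a hydride shift from boron to carbon in the Lewis adduct of a borane and an imine. The step starts from the Lewis adduct of the borane and the imine, and the B-N bond stays; the saddle point and the path are computed here for that adduct alone, in the gas phase. In the reactant, N1 carries a formal positive charge and B5 a formal negative one. B5 holds three hydrogens, and H5 is one of them. C4 has no hydrogen as drawn: its bonds run to the two methyl carbons and to N1. The cyclopentyl ring has five carbons, and one of them is bonded to N1. In the step, H5 passes from B5 to C4: the B5-H5 bond breaks and the H5-C4 bond forms. The C4-N1 bond drops to a single bond. C4 now carries the former H5 beside its two methyl groups, which makes an isopropyl group on N1. The product is drawn with no formal charges. Its nitrogen N1 has three substituents: that isopropyl group, the cyclopentyl ring and B5. B5 holds two hydrogens. Every barrier here is an electronic energy at B3LYP-D3(BJ)/def2-SVP; a barrier is counted from the reactant at its lowest located minimum; nothing was optimised in a solvent model: the gas-phase geometries are kept, and the energy in such a model is computed on them as they are. From the gas phase to a conductor-like polarizable continuum model of acetonitrile this step's barrier goes from 26.9 kcal/mol to 29.3 kcal/mol: a change of +2.4 kcal/mol. Looking at all 108 counted steps of this class, the median shift of the barrier is +2.7 kcal/mol; eight of ten lie between +1.9 kcal/mol and +3.3 kcal/mol; this step belongs to those counted and lies within that span. Should a further step of the class come up, to get the barrier in the conductor-like model of acetonitrile, add 2.7 kcal/mol to the one in the gas phase; the margin on that is 0.8 kcal/mol, the span's greatest distance from the median; the margin takes up the spread of the shift: how near a continuum model comes to a real solvent is another matter. This step's barrier by the rule is 26.9 kcal/mol plus 2.7 kcal/mol, which is 29.6 kcal/mol, while the conductor-like model of acetonitrile gives 29.3 kcal/mol; the two lie 0.3 kcal/mol apart, inside the margin; the barrier in the gas phase, left as it is, lies 2.4 kcal/mol from the value computed in the conductor-like model of acetonitrile.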